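Start with the groups on the reacting atoms, straight off the drawing: `COC(=O)C[n:2]1[n:1][c:3](-c2ccccc2)[o:4][c:6]1=O>>COC(=O)C[N-:2][N+:1]#[C:3]c1ccccc1.O=[C:6]=[O:4]`. N2 carries a methylene group, and that methylene carries a methyl ester, so the ester's carbonyl carbon stands one atom out from the ring nitrogen. C3 carries a phenyl group directly. N1 has no substituent at all: its only neighbours are N2 and C3. C6 is a carbonyl carbon, with its exocyclic oxygen and with ring bonds to O4 and N2. O4 has only its two ring neighbours, C3 and C6.

As drawn, from left to right, this step is a loss of carbon dioxide from a 1,3,4-oxadiazol-2(3H)-one to a nitrile imine.

Now the account of the bonds. The reactant is a five-membered ring of two carbons, two nitrogens and one oxygen, neutral as drawn, with no formal charge anywhere. Going round it from the substituted nitrogen, the order is N2, N1, C3, O4, C6, and back to N2.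

Two bonds of that ring break: C3-O4 breaks and N2-C6 breaks. No new bond forms between atoms that were apart. O4 and C6 are neighbours in the ring and they stay joined, so cutting those two bonds takes them out as one unit, with the exocyclic oxygen still on C6. That unit is carbon dioxide, `O=[C:6]=[O:4]`. C6-O4 rises to a double bond, so C6 ends up with a double bond to each of its two oxygens.

The rest opens into a chain, `COC(=O)C[N-:2][N+:1]#[C:3]c1ccccc1`. Reading along it: the methyl ester, the methylene, N2, N1, C3, the phenyl group. This product is drawn with a formal minus charge on N2, a formal plus charge on N1 and a triple bond between N1 and C3. N1 and N2 are joined on both sides of the arrow, with a single line in the drawn chain. The substituents travel along untouched: the methylene with its ester stays on N2, and the phenyl group stays on C3. So one molecule goes in and two come out, and the reacting atoms end up in no ring.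

Energies are electronic, at B3LYP-D3(BJ)/def2-SVP in the gas phase, counted from the minimum at the reactant end of the path; how far a bond has come means the share made of its change in Wiberg bond order between the path's two ends. 52.8 kcal/mol up to the saddle point, +38.1 kcal/mol from end to end of the path. At the saddle point C3-O4 measures 2.46 Å (bond order 0.11) and N2-C6 measures 1.67 Å (bond order 0.61). The 44 steps of its class, computed alike, have a median of 70% for how far the two breaking bonds have come at the saddle point, and eight of ten lie between 68% and 70%; here it is 68% on the mean: this step lies at the lower edge of that span, within a point of its end. Cut in two at their median reaction energy, +37.1 kcal/mol, these steps stand so: the less uphill half has its saddle points at a median of 70%, the other half at 70%: within a point of each other: in this class the two halves do not part; this step is of the more uphill half. Three classes, computed alike and ordered by their median reaction energies, each with that median and, behind it, the median of how far the bonds have come at its saddle points: 258 steps of the kind a 1,3-dipolar cycloaddition of an azomethine ylide to an alkene: -43.0 kcal/mol, 27%; 162 steps of the kind a [3,3]-sigmatropic rearrangement of an allylic cyanate or thiocyanate to an isocyanate or isothiocyanate: -29.8 kcal/mol, 38%; this step's own class, 44 steps: +37.1 kcal/mol, 70%. In 98 of every 100 steps of this step's class the bond that stands in C3-O4's place is further along at the saddle point than the one in N2-C6's, in 0 the other way round; in 2 the two are level or no call can be made; in this step C3-O4 is the further along. In this step's class the bonds have come within 2 points of the class's median in eight of ten or more of the steps: so much to allow for on a next step of the class.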